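I start with the bonds in `C[C:1](=[S:6])[O:2][c:5]1cccc(-c2ccccc2Cl)c1>>C[C:1]([S:6][c:5]1cccc(-c2ccccc2Cl)c1)=[O:2]`: C5-S6 has to form and C5-O2 has to break. As drawn, from left to right, this step is a 1,3 shift of an aryl group from oxygen to sulfur in O-aryl thiono compounds. I read the left side. O2 bridges C1 and C5, and S6 is bound to C1 alone. Now the right side. S6 bridges C1 and C5, and O2 is bound to C1 alone. So the aryl group moves between two atoms that share C1 as a neighbour. As drawn, C1-S6 drops to a single bond and O2-C1 rises to a double bond. The methyl group stays on C1. C5 is a carbon of a benzene ring. That ring carries a second ring, meta to C5, and the second ring carries a chlorine next to the bond between the two rings. I hold on to the labels from here on: O2 and S6 are the two ends of the move, C5 is the atom that travels, C1 is the atom bound to both ends. I need distances, heights and the place of the transition state. I fix my terms now. By bond order is meant the Wiberg bond order in the IAO basis, by charge the IAO charge. Unless something else is named, barriers are counted from the minimum at the reactant end of the path and given in electronic energy, in the gas phase, at B3LYP-D3(BJ)/def2-SVP.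

I commit to two bonds and watch them: C5-S6 and C5-O2. The point at 2% of the stretch of the path in which the bonds change has an electronic energy at B3LYP-D3(BJ)/def2-SVP in the gas phase of 16.1 kcal/mol above the minimum at the reactant end of the path, with 2.60 Å for C5-S6 (bond order 0.06), 1.46 Å for C5-O2 (0.90).

Where does the transition state lie? The transition state lies at 48% of the stretch of the path in which the bonds change. What do C5-S6 and C5-O2 look like there? The point at 48% of the stretch of the path in which the bonds change has an electronic energy at B3LYP-D3(BJ)/def2-SVP in the gas phase of 41.8 kcal/mol above the minimum at the reactant end of the path, with 2.30 Å for C5-S6 (bond order 0.53), 1.87 Å for C5-O2 (0.43). How high is the climb? The calculation finds a barrier of 41.8 kcal/mol above the minimum at the reactant end of the path, in electronic energy at B3LYP-D3(BJ)/def2-SVP in the gas phase. Beside it I set a barrier of 43.8 kcal/mol above the minimum at the reactant end of the path, in electronic energy at ωB97M-V/def2-TZVP//B3LYP-D3(BJ)/def2-SVP in the gas phase. How far have the bonds changed at that point? The two forming and breaking bonds have made 53% of their change in bond order at the transition state, on average: by that measure (under 40% early, over 60% late) it is central; where it lies on the way, in per cent of the stretch, is another measure. The path runs in one stage.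

I read C5-S6 and C5-O2 once more. The point at 95% of the stretch of the path in which the bonds change has an electronic energy at B3LYP-D3(BJ)/def2-SVP in the gas phase of 15.1 kcal/mol above the minimum at the reactant end of the path, with 1.99 Å for C5-S6 (bond order 0.94), 2.27 Å for C5-O2 (0.04). The path goes on beyond the point at 95% of that stretch: the energy there is still 26.9 kcal/mol above the minimum at the product end of the path. The calculation gives a reaction energy of -11.8 kcal/mol between the minima at the two ends of the path, in electronic energy at B3LYP-D3(BJ)/def2-SVP in the gas phase.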